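The reaction starts from two separate molecules and is drawn as `[CH:8]#[N+:6][NH-:3].COc1ccc(C[C:7]#[CH:5])cc1>>COc1ccc(C[c:7]2[cH:8][n:6][nH:3][cH:5]2)cc1`. At the reactant end of the path, one molecule, `[CH:8]#[N+:6][NH-:3]`, is a chain of three heavy atoms. C8, a carbon with one hydrogen, is triply bonded to N6, which carries a formal positive charge, and N6 is singly bonded to N3, which carries one hydrogen and a formal negative charge. The other molecule, `COc1ccc(C[C:7]#[CH:5])cc1`, ends in a carbon-carbon triple bond. C5 is the terminal carbon with its hydrogen, and C7 bears a methylene group that links it to a benzene ring with a methoxy group in the para position.

As drawn, from left to right, this step is a 1,3-dipolar cycloaddition of a nitrile imine to an alkyne.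

Two bonds form, C8-C7 and N3-C5. Each joins one end of the three-atom chain to one carbon of the triple bond: C8 goes to the inner carbon C7, and N3 goes to the terminal carbon C5. The drawn product holds a five-membered ring with two adjacent nitrogens and carries no formal charges. The ring runs from C7 through C8, N6, N3 and C5 and back to C7. C8-N6 and C7-C5, both drawn triple on the left, are ring bonds on the right. C8, C5 and N3 each keep their one hydrogen, and the methylene group stays on C7. Neither new bond touches the benzene ring or the methoxy group. The transition state has its reacting atoms in a ring of five atoms.

Bond orders are Wiberg bond orders in the IAO basis. What follows is electronic energy at B3LYP-D3(BJ)/def2-SVP in the gas phase, with each barrier counted from the complex of the two partners, wherever nothing else is named.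

Where on the path does the transition state lie? The transition state is reached at 22% of the stretch of the path in which the bonds change. The atoms to look at there are C8 and C7 on one side, N3 and C5 on the other. At 22% of the stretch of the path in which the bonds change, the electronic energy at B3LYP-D3(BJ)/def2-SVP in the gas phase is 14.8 kcal/mol above the complex of the two partners, with C8-C7 at 2.31 Å (bond order 0.23), N3-C5 at 2.42 Å (0.21).

How high is that saddle point? The climb comes out as a 14.8 kcal/mol barrier at B3LYP-D3(BJ)/def2-SVP in the gas phase, in electronic energy, above the complex of the two partners. Beside it stands a 15.9 kcal/mol barrier at ωB97M-V/def2-TZVP//B3LYP-D3(BJ)/def2-SVP in the gas phase, in electronic energy, above the complex of the two partners.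

How far have the two forming bonds changed in bond order at the transition state? The two forming bonds have made 17% of their change in bond order at the transition state, on average: by that measure (under 40% early, over 60% late) it is early; where it lies on the way, in per cent of the stretch, is another measure. The path has a single stage.

Attention now turns to C8-C7 and N3-C5, the two new bonds of the ring. At 100% of the stretch of the path in which the bonds change, the electronic energy at B3LYP-D3(BJ)/def2-SVP in the gas phase is 91.2 kcal/mol below the complex of the two partners, with C8-C7 at 1.44 Å (bond order 1.25), N3-C5 at 1.44 Å (1.19). At 100% of that stretch the path is not yet at its end: the energy there lies 9.5 kcal/mol above the minimum at the product end of the path. The calculation gives a -100.7 kcal/mol reaction energy at B3LYP-D3(BJ)/def2-SVP in the gas phase, in electronic energy, between the minima at the two ends of the path.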